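Note for later, groups at the reacting atoms as drawn in `COC(=O)[N-:1]/[N+:7](C)=[N:5]/C.Br[C:3]#[CH:9]>>COC(=O)[N:1]1[N:7](C)[N:5](C)[CH:9]=[C:3]1Br`: a methoxycarbonyl group on N1, a methyl on N7, a methyl on N5, a bromine on C3, a hydrogen on C9. The step drawn here, read from left to right, is a 1,3-dipolar cycloaddition of an azimine to an alkyne.

The azimine is a chain of three nitrogens, N1, N7 and N5. N1 is one end of the chain: it holds the formal negative charge and is joined to the carbonyl carbon of the methoxycarbonyl group. N7 is the middle atom: it holds the formal positive charge and carries its own methyl. N5 is the other end, joined to N7 by a double bond as drawn, with a methyl and no formal charge. The other partner is bromoacetylene, two carbons joined by a triple bond: C3 bears the bromine, C9 the hydrogen.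

Two bonds form in this step, and each joins an end of the nitrogen chain to an alkyne carbon. N5-C9 forms between the methyl-bearing end and the hydrogen-bearing carbon. N1-C3 forms between the nitrogen with the methoxycarbonyl group and the carbon with the bromine. N5-N7 drops to a single bond, and C9-C3 drops to a double bond. At the saddle point the reacting atoms N1, N7, N5, C9 and C3 form a ring of five atoms.

The product is new in its five-membered ring, with no formal charge on any atom. C3 now bears N1 and the bromine, C9 bears N5 and the hydrogen, and each nitrogen still carries its own group.

In this class two molecules meet at the saddle point; level, geometries and harmonic frequencies: B3LYP-D3(BJ)/def2-SVP, gas phase; both barriers count from the separated molecules. Zero-point energy is what a molecule's vibrations keep at absolute zero; a barrier takes in its change from starting point to saddle point. This reaction's barrier: 6.4 kcal/mol in electronic energy, 7.3 kcal/mol with zero-point energy; the correction is +0.9 kcal/mol. Over 338 counted reactions of the class: a median of +1.0 kcal/mol, +0.7 kcal/mol to +1.3 kcal/mol for four in five. A margin of 0.3 kcal/mol around the electronic barrier plus 1.0 kcal/mol took in at least four in five of these reactions: keep it for a further reaction. For this reaction the sum is 7.4 kcal/mol, the computed barrier 7.3 kcal/mol: a gap of 0.1 kcal/mol, inside the margin.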